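Student: Which bonds have to be made and broken in `O([O-:4])[N+:6](=[CH2:3])[CH3:9]>>O([O:4][CH3:9])[N:6]=[CH2:3]`, and how far does the barrier of this step depend on the kind of calculation?

Tutor: C9-O4 is the bond to be made, and C9-N6 is the bond to be broken. A carbon-oxygen bond forms and a carbon-nitrogen bond breaks: this pattern the step shares with the other members of its class, steps that start from one molecule, all from a public data set, all recomputed alike. The class takes in which changing bonds share an atom and leaves out all else in a structure; in size the members go up to 10 non-hydrogen atoms.

Read the reactant along its chain, which has five non-hydrogen atoms in all. C3 is a methylene end, a carbon with two hydrogens, joined by a double bond to N6. N6 carries a formal positive charge and has three neighbours: C3, the methyl carbon C9 and an unlabelled oxygen. That oxygen is bonded to N6 and to O4, and it carries no formal charge. O4 is the terminal atom of the chain: its one neighbour is that oxygen, and it carries a formal negative charge. C9 has three hydrogens, and N6 is its only other neighbour. C9 is the atom that the two changing bonds share, and in the reactant it stands three bonds away from O4, counted through N6 and the unlabelled oxygen. The product has the new C9-O4 bond: O4 now bears the methyl group, N6 has two neighbours, C3 and the unlabelled oxygen, and neither O4 nor N6 carries a formal charge.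

The geometries come from B3LYP-D3(BJ)/def2-SVP; the barriers, electronic energies in the gas phase, count from the minimum at the reactant end of the path. -1.3 kcal/mol: by so much this step's barrier moves from B3LYP-D3(BJ)/def2-SVP, 37.9 kcal/mol, to ωB97M-V/def2-TZVP, 36.6 kcal/mol. In its class, 145 steps computed alike, the same change comes to +0.6 kcal/mol in the median and to between -2.4 kcal/mol and +2.8 kcal/mol in eight of ten: this step lies inside that span. The class moves by +0.6 kcal/mol in the median, by less than its allowance; on a single step the median may help or not; for a next step of this class computed alike, add the class's median to its barrier at B3LYP-D3(BJ)/def2-SVP and allow 3.0 kcal/mol either way for the barrier at ωB97M-V/def2-TZVP: it held in eight of ten or more of these steps. Taken as it is, this step's barrier at B3LYP-D3(BJ)/def2-SVP misses the one at ωB97M-V/def2-TZVP by 1.3 kcal/mol; the class's median added gives a sum of 38.5 kcal/mol, 1.9 kcal/mol away: within the allowance; for this one step adding the median widens the miss. This step is itself among the 145 steps counted.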